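What sits on the atoms that must react? The step as drawn is `C[C:2]#[N+:8][CH2-:6].C1C[C:9](=[O:4])CCO1>>C[C:2]1=[N:8][CH2:6][O:4][C:9]12CCOCC2`. On the left, C2 carries a methyl group and is joined to N8, which bears the formal positive charge. N8 is joined in turn to C6, a methylene end with the formal negative charge. In the ketone `[O:4]=[C:9]1CCOCC1`, C9 is the carbonyl carbon and O4 its oxygen. C9 has a ring methylene group on each side, and the ring oxygen lies two carbons away from it in either direction around the six-membered ring.

On the right, C2-C9 and C6-O4 are new bonds, C2-N8 drops from a triple to a double bond, and C9-O4 drops to a single bond. A five-membered ring of C2, N8, C6, O4 and C9 closes, and C9 becomes the spiro atom it shares with the six-membered ring. The step drawn here, read from left to right, is a 1,3-dipolar cycloaddition of a nitrile ylide to a carbonyl group.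

The saddle point and the minima on both sides were optimised at B3LYP-D3(BJ)/def2-SVP, and each of the other two levels is a single point on those structures. What has to be known here? How high is the barrier, how far does that number differ from level to level, and what happens to it when the count starts somewhere else? Unless something else is named, barriers are counted from the separated molecules and given in electronic energy, in the gas phase, at B3LYP-D3(BJ)/def2-SVP.

A sceptic begins with the differences. For the first of the other levels, in electronic energy in the gas phase, the change from B3LYP-D3(BJ)/def2-SVP to ωB97X-D/6-311+G(d,p)//B3LYP-D3(BJ)/def2-SVP raises the barrier, counted from the separated molecules, by 1.8 kcal/mol. For the second, in electronic energy in the gas phase, the change from B3LYP-D3(BJ)/def2-SVP to ωB97X-D/def2-TZVP//B3LYP-D3(BJ)/def2-SVP raises the barrier, counted from the separated molecules, by 3.2 kcal/mol.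

How high, then, is the barrier itself at each level? Keeping the structures of the saddle point and of the minima on both sides as B3LYP-D3(BJ)/def2-SVP gave them, the barrier in electronic energy above the separated molecules in the gas phase is 1.0 kcal/mol at B3LYP-D3(BJ)/def2-SVP, 2.8 kcal/mol at ωB97X-D/6-311+G(d,p) and 4.2 kcal/mol at ωB97X-D/def2-TZVP.

The separated molecules are one possible start, but what of the two partners once they have met? Seen from their complex, the step has a barrier of 8.0 kcal/mol above the complex of the two partners, in electronic energy at B3LYP-D3(BJ)/def2-SVP in the gas phase. Set beside the other count, counted from the complex of the two partners the barrier in electronic energy at B3LYP-D3(BJ)/def2-SVP in the gas phase is 7.0 kcal/mol higher than counted from the separated molecules. One caution: in a basis of this size each partner borrows the other's basis functions once the two are close, which lowers the complex and the transition state by a few kcal/mol against the separated molecules (basis-set superposition).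

Now the two ends of the path. The step has a reaction energy that comes to -55.7 kcal/mol between the separate, relaxed molecules of the two sides, in electronic energy at B3LYP-D3(BJ)/def2-SVP in the gas phase. The first single-point level brings a reaction energy that comes to -60.1 kcal/mol between the separate, relaxed molecules of the two sides, in electronic energy at ωB97X-D/6-311+G(d,p)//B3LYP-D3(BJ)/def2-SVP in the gas phase. The second brings a reaction energy that comes to -58.7 kcal/mol between the separate, relaxed molecules of the two sides, in electronic energy at ωB97X-D/def2-TZVP//B3LYP-D3(BJ)/def2-SVP in the gas phase.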